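What stands on the reacting atoms? In `[CH:4]#[N+:2][S-:6]` three heavy atoms form a chain: C4 carries a single hydrogen, N2 stands in the middle with a formal plus charge, and S6 is the terminal atom with a formal minus charge. In `O=C(c1ccco1)[CH:8]=[CH2:1]` the alkene has two different ends: C1 is a bare methylene end, while C8 bears one hydrogen and the carbonyl group. The carbon of that carbonyl group is joined in turn to a furan ring.

Which bonds have to change? The reaction as drawn is `[CH:4]#[N+:2][S-:6].O=C(c1ccco1)[CH:8]=[CH2:1]>>O=C(c1ccco1)[C@H:8]1[S:6][N:2]=[CH:4][CH2:1]1`. Two bonds form, C4-C1 and S6-C8, and both belong to the same step. The triple bond C4-N2 becomes a double bond, and C1-C8 drops to a single bond. The bond between nitrogen and sulfur is drawn single on both sides. The formal charges on N2 and S6 are absent from the product.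

Which end of the alkene meets which end of the chain? C1, the methylene end, bonds to C4. C8, the end bearing the carbonyl group, bonds to S6.

What does the product look like? The structure `O=C(c1ccco1)[C@@H:8]1[CH2:1][CH:4]=[N:2][S:6]1` contains a new five-membered ring made of three carbons, one nitrogen and one sulfur. Going round this ring from S6, one passes N2, C4, C1 and C8, and then returns to S6. C8 is now a stereocentre as drawn, and it holds the carbonyl group as a substituent on the ring. The carbonyl group and the furan ring are drawn the same on both sides of the reaction.

What shape does the saddle point take, and how high is it? In the transition state of this step, the carbonyl group is s-cis to the reacting C1-C8 double bond.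

Each number in a solvent rests on single points at the gas-phase geometries, in electronic energy at B3LYP-D3(BJ)/def2-SVP, and is set against the gas phase; the barrier is counted from the complex of the two partners; up to 0.5 kcal/mol counts as about the same. The calculation finds a barrier of 6.6 kcal/mol in the gas phase.

For acetonitrile, the conductor-like model lowers the barrier by 0.1 kcal/mol; SMD lowers it by 0.4 kcal/mol: both count as about the same as in the gas phase. For toluene, the conductor-like model leaves the barrier unchanged to the tenth of a kcal/mol; SMD lowers it by 0.2 kcal/mol: both count as about the same as in the gas phase. Between the two solvents in the conductor-like model the barrier differs by 0.1 kcal/mol, which counts as about the same.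

The charges are IAO charges. The labelled atoms are, as drawn, C4, N2 and S6 of the chain and C1 and C8 of the alkene; at them C4-C1 and S6-C8 form, C4-N2 goes from triple to double, and C1-C8 drops to a single bond. Signs aside, the labelled atoms bear about as much charge at the transition state as at the reactant end of the path. In every 100 steps computed alike whose labelled atoms bear about as much charge, signs aside, at the transition state, acetonitrile in the conductor-like model lowers the barrier in 47, raises it in 18 and leaves it about the same in 35: this step belongs to the 35 with about the same barrier; in SMD acetonitrile leaves this step's barrier about the same.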